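Groups on the reacting atoms first, and the drawing for that: `C[N+:5](C)([O-:7])[CH2:8][C:4]#[C:9]c1ccco1>>C[N:5](C)[O:7][C:9](c1ccco1)=[C:4]=[CH2:8]`. As drawn, from left to right, this step is a [2,3] shift of propargylamine N-oxides to O-allenyl hydroxylamines. The left side is one neutral molecule with two formal charges. N5 is positive and carries two methyl groups, O7 and the methylene carbon C8, and O7 is negative. From C8 the chain runs on to C4 and C9, which share a triple bond. C9 bears a furan ring, five-membered with one oxygen, attached through the ring carbon next to that oxygen. The right side is also one neutral molecule, this time with no formal charges. N5 is a neutral amine nitrogen, and O7 links it to C9. C9 carries both O7 and the furan ring, and C9, C4 and C8 form an allene with a terminal methylene at C8. Reading across, C9-O7 is the new bond, and it joins the two ends of the five-atom chain O7, N5, C8, C4, C9. C8-N5 breaks, leaving C8 with no bond to a heteroatom. C9-C4 goes from a triple to a double bond, and C4-C8 rises to a double bond. The level is B3LYP-D3(BJ)/def2-SVP in the gas phase, for geometries and harmonic frequencies too; a reaction energy here is the product side's energy less the reactant side's, taken between the reactant and the product, each at its lowest located minimum; in this class one molecule becomes another; each species counts as an ideal gas at 1 atm, 298.15 K; what is called the entropy term is minus the temperature times the change of entropy: plus where entropy is lost, minus where it is gained. The correction of this step is -2.5 kcal/mol: its reaction energy is -18.1 kcal/mol in electronic energy and -20.6 kcal/mol in free energy. The entropy term alone comes to -1.4 kcal/mol: as many molecules leave as entered, and what changes is mostly vibration; beside the entropy term stands -1.1 kcal/mol of zero-point energy and thermal enthalpy. Whatever the class, over 17,607 computed steps in which one molecule becomes another, the largest with 26 non-hydrogen atoms, the median of the corrections is +0.1 kcal/mol and four in five fall between -1.6 kcal/mol and +3.1 kcal/mol; so the rule by the count of molecules reads, for a step of no known class: its electronic reaction energy unchanged, with 3.0 kcal/mol as the margin. Narrowed to this class (36 counted steps) the median correction is -1.8 kcal/mol and four in five fall between -2.7 kcal/mol and -1.6 kcal/mol; the step told here stands inside that range. On a further step of the class the estimate of the reaction energy in free energy is its electronic reaction energy less 1.8 kcal/mol, with a margin of 0.9 kcal/mol, and at least four in five of the counted corrections lie that near the median; it is the correction's spread that the margin measures: how accurate the reaction energy is at this level is another matter. Here the rule by the count of molecules leaves -18.1 kcal/mol as it stands, and the calculation gives -20.6 kcal/mol: a gap of 2.5 kcal/mol, inside that rule's margin of 3.0 kcal/mol. Worked with the class's median, -18.1 kcal/mol less 1.8 kcal/mol comes to -19.9 kcal/mol, which lies 0.7 kcal/mol from the computed -20.6 kcal/mol, inside the class's margin of 0.9 kcal/mol; the nearer estimate is the class's. With the geometries unchanged, a better level, ωB97M-V/def2-TZVP, gives this step an electronic reaction energy of -12.8 kcal/mol.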